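`[N-:8]=[N+:1]=[O:7].COC(OC)[CH:6]=[CH2:2]>>COC(OC)[C@H:6]1[O:7][N:1]=[N:8][CH2:2]1`

`[N-:8]=[N+:1]=[O:7].C1CC1[CH:6]=[CH2:2]>>C1CC1[C@@H:6]1[O:7][N:1]=[N:8][CH2:2]1`

Taken from left to right as drawn, the one reaction is a 1,3-dipolar cycloaddition of nitrous oxide to an alkene and so is the other.

The dimethoxymethyl member and the cyclopropyl member share the same reacting atoms and the same nitrous oxide. On the left-hand side of each stand two molecules: nitrous oxide, a chain of N8, N1 and O7 with N1 in the middle, N1 formally positive and N8 formally negative; and an alkene whose double bond joins C6 to C2. C2 is a bare methylene end, and C6 carries one hydrogen and the varied group. On the right-hand side stands one molecule, a five-membered ring that runs from C6 through O7, N1, N8 and C2 back to C6. O7-C6 and N8-C2 are the two new bonds. O7-N1 drops to a single bond, C6-C2 drops to a single bond, and the formal charges on N1 and N8 are gone. The one changed group stands on C6. In the dimethoxymethyl member it is a carbon bearing one hydrogen and two methoxy groups; in the cyclopropyl member it is a three-membered carbon ring, attached through one of its carbons. On each side it stands directly on an atom whose bonds change: the alkene carbon C6 on the left, the ring carbon C6, bonded to O7 and C2, on the right.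

Lower means more negative or less positive, and a lower member is named only where the two differ by more than 1.0 kcal/mol; only the kind of energy changes; level and medium stay B3LYP-D3(BJ)/def2-SVP and the gas phase; either member's reaction energy is a difference between the separate, relaxed molecules of the two sides: right-hand side less left-hand side; neither kind of energy has structures of its own: structures and harmonic frequencies are those of B3LYP-D3(BJ)/def2-SVP; a molecule's zero-point-corrected energy takes in, beside the electronic energy, the energy that its harmonic vibrations keep at absolute zero.

Taken in electronic energy, the reaction energy is -12.0 kcal/mol in the dimethoxymethyl member's case and -8.5 kcal/mol in the cyclopropyl member's; the dimethoxymethyl member's reaction energy is the lower of the two, by 3.5 kcal/mol.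

The dimethoxymethyl member has a reaction energy of -8.7 kcal/mol in the zero-point-corrected energy, the cyclopropyl member one of -5.1 kcal/mol; the difference comes to 3.6 kcal/mol, and the lower value belongs to the dimethoxymethyl member.

The cyclopropyl member's reaction energy less the dimethoxymethyl member's equals the energy of an exchange on paper, in which the cyclopropyl member's reaction runs forwards and the dimethoxymethyl member's backwards.

From electronic energy to the zero-point-corrected energy, +3.3 kcal/mol is the shift of the dimethoxymethyl member's reaction energy and +3.4 kcal/mol that of the cyclopropyl member's; that takes the difference from +3.5 kcal/mol to +3.6 kcal/mol: a change of 0.1 kcal/mol.

The count for this class covers 104 pairs built from 119 reactions: by size, reaction energies shift by 3.1 kcal/mol in the median and differences change by 0.2 kcal/mol; eight in ten differences change by no more than 0.4 kcal/mol; of 76 pairs with a lower member in electronic energy, that member is still the lower in the zero-point-corrected energy in 72, the other one in none, and the call is too close in 4; that count includes this pair.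

If a further pair from the class is to be judged, take the difference as it stands in electronic energy and use that value in the zero-point-corrected energy: eight pairs out of ten stay within 0.4 kcal/mol; the ranking is kept in 72 of 76 ranked pairs; single reaction energies are shifted at least twice as much, 3.1 kcal/mol against 0.2 kcal/mol in the median; the counts compare one setting with the other and give no verdict on the harmonic treatment.

The rule, applied to this pair, misses by 0.1 kcal/mol, within the 0.4 kcal/mol allowed; the ranking is the same both times: the dimethoxymethyl member lies lower in electronic energy and in the zero-point-corrected energy.

How often such an estimate holds was counted on some computed cases of the class; for further cases it may hold less often.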